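Let us start with what is drawn on the board. The diene is `Cl[c:6]1[cH:3][cH:1][cH:8]o1`, a five-membered ring with one oxygen; C6 carries the chlorine, C8 at the other side of the oxygen carries a hydrogen, and C3 and C1 lie between them. The partner is `[CH2:5]=[CH:9]C=O`, where C9 bears the aldehyde group and C5 is the methylene end. Two bonds form, C6-C9 and C8-C5. C6-C3 drops to a single bond, C1-C8 drops to a single bond, C9-C5 drops to a single bond, and C3-C1 rises to a double bond. The product `O=C[C@@H:9]1[CH2:5][C@H:8]2[CH:1]=[CH:3][C@:6]1(Cl)O2` has the oxygen as a bridge between C6 and C8, with the chlorine on a bridgehead. At the saddle point the reacting atoms form a ring of six atoms, in the exo shape, with the aldehyde group s-cis to the reacting C9-C5 double bond.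

How high is the climb, judged from the structures alone? The forecaster reasoned that the exo approach and the s-cis aldehyde would each cost something in the barrier. It reasoned that the chlorine next to the new bond at the bridgehead would add to the cost and would take away some of the product's stabilisation. The forecaster thought that a furan spends its ring stabilisation and builds a bridged bicycle, so that the energy released should be mild.

Now we need a convention: the level is ωB97M-V/def2-TZVP//B3LYP-D3(BJ)/def2-SVP in the gas phase and the energies are given in electronic energy, unless something else is named; a barrier is counted from the separated molecules. With that fixed, the calculation gives a barrier of 19.7 kcal/mol in electronic energy above the separated molecules at ωB97M-V/def2-TZVP//B3LYP-D3(BJ)/def2-SVP in the gas phase. On the height of the climb, the blind forecast of 18.5 kcal/mol for the barrier in electronic energy above the separated molecules at ωB97M-V/def2-TZVP//B3LYP-D3(BJ)/def2-SVP in the gas phase lies 1.2 kcal/mol under the calculated value and counts as a hit. For the product side we find a -15.5 kcal/mol reaction energy in electronic energy between the separate, relaxed molecules of the two sides at ωB97M-V/def2-TZVP//B3LYP-D3(BJ)/def2-SVP in the gas phase. The blind forecast of -9.0 kcal/mol for the reaction energy in electronic energy between the separate, relaxed molecules of the two sides at ωB97M-V/def2-TZVP//B3LYP-D3(BJ)/def2-SVP in the gas phase lies 6.5 kcal/mol over the calculated value.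

From where do we count? The two partners can meet in a complex, and from that zero we write a barrier of 22.6 kcal/mol in electronic energy above the complex of the two partners at ωB97M-V/def2-TZVP//B3LYP-D3(BJ)/def2-SVP in the gas phase.

Next we keep the geometries and change the level: on the geometries optimised at B3LYP-D3(BJ)/def2-SVP, the saddle point's and those of the minima on both sides, the barrier in electronic energy above the separated molecules in the gas phase comes to 14.6 kcal/mol at B3LYP-D3(BJ)/def2-SVP, 18.5 kcal/mol at B3LYP-D3(BJ)/def2-TZVP, 16.4 kcal/mol at M06-2X/6-31G(d), 11.3 kcal/mol at PBE0-D3(BJ)/def2-SVP and 19.7 kcal/mol at ωB97M-V/def2-TZVP. Against the geometry's own level, going from B3LYP-D3(BJ)/def2-SVP to B3LYP-D3(BJ)/def2-TZVP//B3LYP-D3(BJ)/def2-SVP, in electronic energy in the gas phase, raises the barrier, counted from the separated molecules, by 3.9 kcal/mol. With another functional, going from B3LYP-D3(BJ)/def2-SVP to PBE0-D3(BJ)/def2-SVP//B3LYP-D3(BJ)/def2-SVP, in electronic energy in the gas phase, lowers the barrier, counted from the separated molecules, by 3.3 kcal/mol.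

The medium comes at the end. For acetonitrile, going from the gas phase to the SMD (solvation model based on density) continuum model of acetonitrile at B3LYP-D3(BJ)/def2-SVP, in electronic energy, lowers the barrier, counted from the separated molecules, by 2.0 kcal/mol. For toluene, going from the gas phase to the SMD (solvation model based on density) continuum model of toluene at B3LYP-D3(BJ)/def2-SVP, in electronic energy, moves the barrier, counted from the separated molecules, by 0.9 kcal/mol, which counts as about the same.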